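What sits on the atoms that react? The reaction as drawn is `C=[C:8]1[O:5][C:1](=O)[C@@:3]1(C)C(OC)OC>>C=[C:8]=[O:5].COC(OC)[C:3](C)=[C:1]=O`.

As drawn, from left to right, this step is a [2+2] cycloreversion of a 4-alkylidene beta-lactone to two ketenes.

Which groups does each reacting atom carry? C3 is a quaternary carbon. Beside its ring bonds to C1 and C8, it bears a methyl group and a dimethoxymethyl group, whose carbon holds two methoxy groups and one hydrogen. C3 is also the one stereocentre of the reactant. C8 bears a methylene end through a double bond, and C1 bears a carbonyl oxygen. O5 has no substituent: its two bonds are those to C1 and C8.

How are these atoms linked? The reactant `C=[C:8]1[O:5][C:1](=O)[C@@:3]1(C)C(OC)OC` holds one ring, and that ring has four atoms. Going round it, C1 is joined to O5, O5 to C8, C8 to C3, and C3 back to C1. C1, its carbonyl oxygen and O5 make up the ester link of the lactone, and O5 is the oxygen on the alkene carbon C8.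

Which bonds break? Two bonds break, and they are opposite sides of the ring: C3-C8 breaks and C1-O5 breaks. The ring is lost, and two separate molecules stand in its place.

What is new in them? O5-C8 rises to a double bond, and C3-C1 rises to a double bond. C8 now bears two double bonds, one to its methylene end and one to O5, in the ketene `C=C=O`. C1 likewise bears two double bonds, one to C3 and one to its carbonyl oxygen, in the ketene `COC(OC)[C:3](C)=[C:1]=O`. C3 now bears the methyl group and the dimethoxymethyl group beside its double bond, and it is a stereocentre no longer.

B3LYP-D3(BJ)/def2-SVP, gas phase, for energies, geometries and harmonic frequencies alike; in this class one molecule passes through the saddle point, and both barriers count from the reactant at its lowest located minimum. The energy that vibrations keep at absolute zero, the zero-point energy, differs between starting point and saddle point: that difference is added. A correction of -2.9 kcal/mol leads from 48.5 kcal/mol in electronic energy to 45.6 kcal/mol with zero-point energy. 55 reactions of the class are counted: their median correction is -2.8 kcal/mol, and four of five run from -3.1 kcal/mol to -2.6 kcal/mol. A margin of 0.3 kcal/mol around the electronic barrier less 2.8 kcal/mol took in at least four in five of these reactions: keep it for a further reaction. Here: 48.5 kcal/mol less 2.8 kcal/mol leaves 45.7 kcal/mol, against 45.6 kcal/mol computed: 0.1 kcal/mol apart, inside the margin.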